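How high is the barrier of the step `O=C1CC[N+:5](=[CH2:2])[N-:6]1.C[Se][CH:4]=[CH2:7]>>C[Se][C@@H:4]1[CH2:2][N:5]2CCC(=O)[N:6]2[CH2:7]1`, and how does that number depend on where it is counted from, on the level of theory and on the medium?

In `[CH2:2]=[N+:5]1CCC(=O)[N-:6]1`, the methylene end C2 is doubly bonded to N5, which bears a formal positive charge; N6, its ring neighbour, bears the formal negative charge and is joined to the carbonyl carbon. In `[CH2:7]=[CH:4][Se]C`, C4 carries the methylseleno group and is doubly bonded to the methylene end C7. C2-C4 and N6-C7 form as new bonds, and C2-N5 and C4-C7 each drop to a single bond. The product `C[Se][C@@H]1CN2CCC(=O)N2C1` holds two fused five-membered rings. As drawn, from left to right, this step is a 1,3-dipolar cycloaddition of an azomethine imine to an alkene.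

The forecaster reasoned that the carbonyl group should pull charge from N6 and that selenium should push charge onto C7. The forecaster judged the dipole moderately activated and the alkene electron-rich but mismatched. It reasoned that C2 should bond to C4 and not to the nucleophilic C7, so the charge match would be poor. The forecaster reasoned that this mismatch should raise the barrier. It also reasoned that two double bonds would be traded for two new single bonds and that the dipole would lose its charge separation. The forecaster concluded that the step should be strongly downhill.

For the answer, unless something else is named, barriers are counted from the separated molecules and given in electronic energy, in the gas phase, at ωB97M-V/def2-TZVP//B3LYP-D3(BJ)/def2-SVP. The calculation gives the step a barrier that comes to 9.4 kcal/mol in electronic energy above the separated molecules at ωB97M-V/def2-TZVP//B3LYP-D3(BJ)/def2-SVP in the gas phase. The blind forecast of 16.0 kcal/mol for the barrier in electronic energy above the separated molecules at ωB97M-V/def2-TZVP//B3LYP-D3(BJ)/def2-SVP in the gas phase lies 6.6 kcal/mol over the calculated value.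

The minimum at the reactant end offers a second starting point, with a barrier that comes to 16.6 kcal/mol in electronic energy above the complex of the two partners at ωB97M-V/def2-TZVP//B3LYP-D3(BJ)/def2-SVP in the gas phase. Counted from the complex of the two partners the barrier in electronic energy at B3LYP-D3(BJ)/def2-SVP in the gas phase is 9.2 kcal/mol higher than counted from the separated molecules. One caution: in a basis of this size each partner borrows the other's basis functions once the two are close, which lowers the complex and the transition state by a few kcal/mol against the separated molecules (basis-set superposition).

The level of theory is the next thing to vary, with the geometries held fixed. On the geometries optimised at B3LYP-D3(BJ)/def2-SVP, the saddle point's and those of the minima on both sides, the barrier in electronic energy above the separated molecules in the gas phase comes to 5.2 kcal/mol at B3LYP-D3(BJ)/def2-SVP, 10.8 kcal/mol at M06-2X/def2-TZVP, 3.5 kcal/mol at PBE0-D3(BJ)/def2-SVP, 11.8 kcal/mol at ωB97X-D/def2-TZVP and 9.4 kcal/mol at ωB97M-V/def2-TZVP. The gaps between these levels can be stated one at a time. Set against B3LYP-D3(BJ)/def2-SVP, M06-2X/def2-TZVP//B3LYP-D3(BJ)/def2-SVP raises the barrier, counted from the separated molecules, by 5.6 kcal/mol; both barriers are in electronic energy in the gas phase. Likewise, set against B3LYP-D3(BJ)/def2-SVP, ωB97X-D/def2-TZVP//B3LYP-D3(BJ)/def2-SVP raises the barrier, counted from the separated molecules, by 6.6 kcal/mol; both barriers are in electronic energy in the gas phase. In the other direction, set against B3LYP-D3(BJ)/def2-SVP, PBE0-D3(BJ)/def2-SVP//B3LYP-D3(BJ)/def2-SVP lowers the barrier, counted from the separated molecules, by 1.7 kcal/mol; both barriers are in electronic energy in the gas phase.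

The continuum media come last. At B3LYP-D3(BJ)/def2-SVP, in electronic energy, a conductor-like polarizable continuum model of acetonitrile in place of the gas phase raises the barrier, counted from the separated molecules, by 5.8 kcal/mol. Next, at B3LYP-D3(BJ)/def2-SVP, in electronic energy, the SMD (solvation model based on density) continuum model of acetonitrile in place of the gas phase raises the barrier, counted from the separated molecules, by 4.4 kcal/mol. Then at B3LYP-D3(BJ)/def2-SVP, in electronic energy, a conductor-like polarizable continuum model of toluene in place of the gas phase raises the barrier, counted from the separated molecules, by 3.0 kcal/mol. Finally, at B3LYP-D3(BJ)/def2-SVP, in electronic energy, the SMD (solvation model based on density) continuum model of toluene in place of the gas phase raises the barrier, counted from the separated molecules, by 1.6 kcal/mol.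

That leaves the place where the step leads. The path closes with a reaction energy that comes to -37.1 kcal/mol in electronic energy between the minima at the two ends of the path at ωB97M-V/def2-TZVP//B3LYP-D3(BJ)/def2-SVP in the gas phase. Its ends also show a reaction energy that comes to -33.2 kcal/mol in electronic energy between the minima at the two ends of the path at B3LYP-D3(BJ)/def2-SVP in the gas phase. The step carries a reaction energy that comes to -46.3 kcal/mol in electronic energy between the separate, relaxed molecules of the two sides at ωB97M-V/def2-TZVP//B3LYP-D3(BJ)/def2-SVP in the gas phase. The blind forecast of -36.0 kcal/mol for the reaction energy in electronic energy between the separate, relaxed molecules of the two sides at ωB97M-V/def2-TZVP//B3LYP-D3(BJ)/def2-SVP in the gas phase lies 10.3 kcal/mol over the calculated value.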